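`CO[B:6](OC)[CH2:4][C:8]#[CH:1].c1coc(C[CH:7]=[O:9])n1>>CO[B:6](OC)[O:9][C@H:7](Cc1ncco1)[CH:1]=[C:8]=[CH2:4]`

`CO[B:6](OC)[CH2:4][C:8]#[CH:1].FC(F)C[CH:7]=[O:9]>>CO[B:6](OC)[O:9][C@@H:7](CC(F)F)[CH:1]=[C:8]=[CH2:4]`

One class holds both reactions shown: taken from left to right as drawn, either one is a propargylboration of an aldehyde, in which the far end of the triple bond takes the carbonyl carbon over a ring of six.

The single change: the oxazol-2-yl member carries an oxazol-2-yl group where the difluoromethyl member carries a difluoromethyl group. Atom labels are the same for both members, so one account covers them.

Left-hand side: two molecules. One is the boron compound: B6 bears two methoxy groups and is joined to the methylene carbon C4, C4 is joined to C8, and C8 is triply bonded to the terminal carbon C1. The other is the aldehyde, with O9 double-bonded to C7.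

Right-hand side: one molecule. New bonds: C1-C7 and B6-O9. Gone: C4-B6. C8-C4 rises to a double bond, C1-C8 drops to a double bond from the triple bond of the left-hand side, and O9-C7 drops to a single bond. C1, C8 and C4 now make an allene with C4 as its methylene end, and B6 holds three oxygens.

Where the changed group sits: one methylene carbon stands between it and C7 on both sides, so it is neither on an atom whose bonds change nor next to one. The oxazol-2-yl group is a ring of five atoms, joined through the carbon between its nitrogen and its oxygen. The difluoromethyl group is one carbon with two fluorines and a hydrogen.

In the solvent model no structure is relaxed again: reactants and products stand as optimised in the gas phase; one definition serves both members: right-hand side less left-hand side, taken between the separate, relaxed molecules of the two sides; neither the kind of energy nor the level changes: each number is an electronic reaction energy at B3LYP-D3(BJ)/def2-SVP; which member has the lower, that is the more negative, reaction energy is said only for differences above 1.0 kcal/mol.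

In the gas phase the oxazol-2-yl member shows a reaction energy of -52.1 kcal/mol, the difluoromethyl member one of -50.7 kcal/mol; the difference comes to 1.4 kcal/mol, and the lower value belongs to the oxazol-2-yl member.

In a conductor-like polarizable continuum model of toluene, -49.3 kcal/mol is computed as the reaction energy of the oxazol-2-yl member, -48.0 kcal/mol as that of the difluoromethyl member, so that the oxazol-2-yl member lies 1.3 kcal/mol lower.

The difluoromethyl member's reaction energy less the oxazol-2-yl member's equals the energy of an exchange on paper, in which the difluoromethyl member's reaction runs forwards and the oxazol-2-yl member's backwards.

Between the gas phase and the conductor-like model of toluene the shifts in reaction energy are +2.8 kcal/mol for the oxazol-2-yl member, +2.7 kcal/mol for the difluoromethyl member; with its sign, the difference is +1.4 kcal/mol before and +1.3 kcal/mol after the change, 0.1 kcal/mol apart.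

For this class the count runs over 37 pairs, which draw on 41 reactions: signs aside, the median is 1.9 kcal/mol for a reaction energy's shift and 0.2 kcal/mol for a difference's change, and 0.4 kcal/mol bounds the change in eight pairs out of ten; of 26 pairs with a lower member in the gas phase, that member is still the lower in the conductor-like model of toluene in 26, the other one in none, and the call is too close in none; this pair was itself counted for the class.

If a pair is a new one of this class, no correction is applied: the difference in the gas phase is taken over in the conductor-like model of toluene, and eight times out of ten that misses by 0.4 kcal/mol or less; of the 26 ranked pairs the ranking survives in 26; for a single reaction energy the median shift is 1.9 kcal/mol: at least twice a difference's 0.2 kcal/mol; agreement between the two settings is counted; the accuracy of the continuum model is a separate matter.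

Held against that rule, this pair's difference changes by 0.1 kcal/mol, within the rule's 0.4 kcal/mol; the ranking is the same both times: the oxazol-2-yl member lies lower in the gas phase and in the conductor-like model of toluene.

How often such an estimate holds was counted on some computed cases of the class; for further cases it may hold less often.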